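`CC[C@:5]12C(C)=[CH:8][C@H:10]([N:1]=[N:2]1)[N:7]=[N:9]2`

Start with the groups on the reacting atoms: C5 carries an ethyl group, C10 carries one hydrogen, and the ring carbon next to C5 carries a methyl group. The step as drawn is `CC[C@:5]12C(C)=[CH:8][C@H:10]([N:1]=[N:2]1)[N:7]=[N:9]2>>CC[c:5]1c(C)[cH:8][cH:10][n:1][n:2]1.[N:7]#[N:9]`. As drawn, from left to right, this step is a retro-Diels-Alder loss of dinitrogen from the bicyclic adduct of an azine and an alkyne.

The reactant is bicyclic, with C5 and C10 as bridgeheads, both stereocentres as drawn. Three two-atom bridges join them. One runs from C5 through N2 and N1 to C10, with N1-N2 drawn double. The second runs from C5 through N9 and N7 to C10, with N9-N7 drawn double. The third runs from C5 through the methyl-bearing carbon and C8 to C10, with a carbon-carbon double bond and one hydrogen on C8.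

Two bonds break: C5-N9 and N7-C10. The second bridge leaves as dinitrogen, and N9-N7 rises to a triple bond. What stays behind is a six-membered ring with two adjacent nitrogens, in which C5-N2, C10-N1 and C10-C8 gain double-bond character and N1-N2 drops toward a single bond. C5 and C10 now have three neighbours each, and neither is a stereocentre.

Both barriers count from the reactant at its lowest located minimum, at B3LYP-D3(BJ)/def2-SVP, with geometries and harmonic frequencies of that level, as an ideal gas at 298.15 K and 1 atm; in this class one molecule passes through the saddle point. A free energy of activation holds more than the electronic barrier: the changes in zero-point energy and thermal enthalpy, and the entropy change times minus the temperature. This step's correction, -0.8 kcal/mol, is the barrier in free energy, 0.3 kcal/mol, less the electronic barrier, 1.1 kcal/mol. The median of the corrections over 53 counted steps of this class is -0.8 kcal/mol; between -1.0 kcal/mol and -0.7 kcal/mol lie four of five; the step told here lies inside that range. Once 0.8 kcal/mol was taken off, the electronic barrier came within the margin, 0.2 kcal/mol, of the barrier in free energy in at least four of five counted steps; estimate a further step likewise. Here: 0.3 kcal/mol with the median correction, 0.3 kcal/mol by the calculation: 0.0 kcal/mol apart, inside the margin.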